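Start with what the drawing itself vouches for, and with nothing else: `CCC[C:4]#[N+:1][S-:3].C[C:5](C)=[N:2]CC#N>>CCC[C:4]1=[N:1][S:3][N:2](CC#N)[C:5]1(C)C`. C4 carries a propyl chain and a triple bond to N1. N1 bears the positive charge and is bonded to S3, which bears the negative charge and carries no other group. C5 carries two methyl groups and a double bond to N2. N2 carries a methylene group, and that methylene bears a cyano group. That cyano group is drawn unchanged on the product side. C4 and S3 stand at the two ends of a chain of three atoms; C5 and N2 are the two atoms of the double bond. Two bonds form, C4-C5 and S3-N2. C5-N2 drops to a single bond, and C4-N1, a triple bond on the left, is drawn double on the right. The product as drawn holds a five-membered ring. The two methyl groups stay on one carbon of that ring, and the propyl chain sits on the neighbouring carbon.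

The step drawn here, read from left to right, is a 1,3-dipolar cycloaddition of a nitrile sulfide to an imine. This way round is one of two ways in which these two partners could add; calculation alone does not settle which way such partners take in an experiment.

Distances and energies are absent from a drawing, and those have to come from a calculation. Its terms need stating: unless something else is named, an energy here is an electronic energy at B3LYP-D3(BJ)/def2-SVP in the gas phase and a barrier is counted from the complex of the two partners. Bond orders are Wiberg bond orders in the IAO basis.

A drawn line has no length, and a pair of atoms drawn apart has no distance either. What do C4-C5 and S3-N2 measure at a point on the way up? The point at 26% of the stretch of the path in which the bonds change has an electronic energy at B3LYP-D3(BJ)/def2-SVP in the gas phase of 18.3 kcal/mol above the complex of the two partners, with 2.32 Å for C4-C5 (bond order 0.17), 2.64 Å for S3-N2 (0.14).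

Where does the transition state lie? 42% of the stretch of the path in which the bonds change lies before the transition state. How high does it stand? The calculation gives a 21.1 kcal/mol barrier in electronic energy above the complex of the two partners at B3LYP-D3(BJ)/def2-SVP in the gas phase. Beside it stands a 25.8 kcal/mol barrier in electronic energy above the complex of the two partners at ωB97M-V/def2-TZVP//B3LYP-D3(BJ)/def2-SVP in the gas phase. How far have the two forming bonds come at that saddle point? At the transition state the two forming bonds stand, on average, at 37% of their change in bond order; under 40% counts as early and over 60% as late, so it is early; the per cent of the stretch measures something else, the place on the way. The path runs in one stage.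

Trust nothing until the atoms are checked again: what do C4-C5 and S3-N2 measure on the other side of the saddle? The point at 50% of the stretch of the path in which the bonds change has an electronic energy at B3LYP-D3(BJ)/def2-SVP in the gas phase of 19.8 kcal/mol above the complex of the two partners, with 1.97 Å for C4-C5 (bond order 0.54), 2.46 Å for S3-N2 (0.42). The path goes on beyond the point at 50% of that stretch: the energy there is still 36.5 kcal/mol above the minimum at the product end of the path. The step as a whole has a reaction energy that comes to -16.7 kcal/mol in electronic energy between the minima at the two ends of the path at B3LYP-D3(BJ)/def2-SVP in the gas phase. With the geometries unchanged, a better level, ωB97M-V/def2-TZVP, gives this step a reaction energy of -26.2 kcal/mol.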